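How many ways can `C/[N+:9]([CH2-:5])=[CH:2]/C` add to `C[C:3](C)=[CH:1]CC#N`, and how high is the barrier on each of them?

Let us start with the groups as drawn. In the ylide, C2 carries a methyl group and C5 is a bare methylene end. N9 stands between those two atoms and carries a methyl group of its own. In the alkene, C3 carries two methyl groups, while C1 carries one hydrogen and a cyanomethyl group.

Each end of the ylide must bond to one alkene carbon, and that can happen in two pairings. On paths 1 and 2, C2-C3 and C5-C1 form, as drawn in `C/[N+:9]([CH2-:5])=[CH:2]/C.C[C:3](C)=[CH:1]CC#N>>C[N:9]1[CH2:5][C@@H:1](CC#N)[C:3](C)(C)[C@@H:2]1C`. On paths 3 and 4 the partners are swapped and C2-C1 and C5-C3 form, as drawn in `C/[N+:9]([CH2-:5])=[CH:2]/C.C[C:3](C)=[CH:1]CC#N>>C[N:9]1[CH2:5][C:3](C)(C)[C@H:1](CC#N)[C@H:2]1C`. In every case C3-C1 drops to a single bond, and C2-N9 drops to a single bond too. Each pairing comes in two shapes: paths 1 and 3 have an endo transition state, and paths 2 and 4 have an exo one. Path 1 leads to `C[C@@H:2]1[N:9](C)[CH2:5][C@@H:1](CC#N)[C:3]1(C)C`, path 2 to `C[C@H:2]1[N:9](C)[CH2:5][C@@H:1](CC#N)[C:3]1(C)C`, path 3 to `C[C@@H:2]1[C@@H:1](CC#N)[C:3](C)(C)[CH2:5][N:9]1C` and path 4 to `C[C@H:2]1[C@@H:1](CC#N)[C:3](C)(C)[CH2:5][N:9]1C`. Each product is a five-membered ring that holds N9.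

The forecaster reasoned that the cyano group stood one carbon away from the alkene and would do little to steer the pairing. It reasoned that the groups around the two new bonds would settle the matter. The forecaster expected that paths 1 and 2 would suffer from three methyl groups around the new bond C2-C3. It thought that paths 3 and 4 would spread the groups over both new bonds and would have clearly lower barriers. The forecaster argued that a saturated cyanomethyl arm would offer no attraction in an endo approach. It judged that each exo path would lie below its endo partner. The forecaster expected that the barriers would rise in the order path 4, path 3, path 2, path 1.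

Unless something else is named, an energy here is an electronic energy at ωB97M-V/def2-TZVP on geometries from B3LYP-D3(BJ)/def2-SVP in the gas phase and a barrier is counted from the separated molecules. As to the sequence of the four barriers, the blind forecast that the barriers would rise in the order path 4, path 3, path 2 and path 1 holds as far as the calculation tells them apart: in rising order of the barrier in electronic energy above the separated molecules at ωB97M-V/def2-TZVP//B3LYP-D3(BJ)/def2-SVP in the gas phase: path 3, 4.1 kcal/mol, and path 4, 4.3 kcal/mol, and path 2, 4.4 kcal/mol, about the same; path 1, 5.6 kcal/mol.

Now let us walk to each transition state, where the reacting atoms form a ring of five atoms. The bond orders are of Wiberg's kind, in the IAO basis, at B3LYP-D3(BJ)/def2-SVP.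

Take path 1 now. Its transition state shows lengths of 2.45 Å for C2-C3 and 2.45 Å for C5-C1 at the transition state of path 1. As for progress, C2-C3 has covered 28% of the way to its product bond order, and C5-C1 has covered 28% of the way to its product bond order. At the transition state of path 1, C5-C1 and C2-C3 are about equally far along.

Path 3 is the endo path of the other pairing. The optimised structure has lengths of 2.46 Å for C2-C1 and 2.45 Å for C5-C3 at the transition state of path 3. Here C2-C1 has covered 25% of the way to its product bond order, and C5-C3 has covered 27% of the way to its product bond order. C5-C3 and C2-C1 are about equally far along at the transition state of path 3.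

Path 4 keeps that pairing and has the exo shape. C2-C1 at the transition state of path 4, 2.53 Å, is longer than C5-C3, 2.42 Å. In bond order, C2-C1 has covered 25% of the way to its product bond order at the transition state of path 4, and C5-C3 has covered 28% of the way to its product bond order. At the transition state of path 4, C5-C3 and C2-C1 are about equally far along.

Path 2 is the exo path of the pairing we began with. Its transition state has lengths of 2.47 Å for C2-C3 and 2.47 Å for C5-C1 at the transition state of path 2. Here C2-C3 has covered 26% of the way to its product bond order, and C5-C1 has covered 27% of the way to its product bond order. At the transition state of path 2, C5-C1 and C2-C3 are about equally far along.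

What do the four structures share? The transition state is early in all four paths.

Next, let us set the barriers side by side, pair by pair. In the calculation, the barrier in electronic energy above the separated molecules at ωB97M-V/def2-TZVP//B3LYP-D3(BJ)/def2-SVP in the gas phase of path 4 and that of path 3 lie 0.2 kcal/mol apart, which counts as about the same. Path 3 and path 4 lie too close to name a winner. Now bring in path 2: the barrier in electronic energy above the separated molecules at ωB97M-V/def2-TZVP//B3LYP-D3(BJ)/def2-SVP in the gas phase of path 2 and that of path 3 lie 0.3 kcal/mol apart, which counts as about the same. Path 1 is the remaining comparison, and the barrier in electronic energy above the separated molecules at ωB97M-V/def2-TZVP//B3LYP-D3(BJ)/def2-SVP in the gas phase of path 1 lies 1.5 kcal/mol above that of path 3. The series as a whole spans a range of 1.5 kcal/mol between the lowest and the highest value of the barrier in electronic energy above the separated molecules at ωB97M-V/def2-TZVP//B3LYP-D3(BJ)/def2-SVP in the gas phase in the series.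

Each path then runs on to its ring. Path 1 comes to a reaction energy of -70.6 kcal/mol in electronic energy between the separate, relaxed molecules of the two sides at ωB97M-V/def2-TZVP//B3LYP-D3(BJ)/def2-SVP in the gas phase on path 1. Path 3 shows a reaction energy of -71.7 kcal/mol in electronic energy between the separate, relaxed molecules of the two sides at ωB97M-V/def2-TZVP//B3LYP-D3(BJ)/def2-SVP in the gas phase on path 3. Path 4 has a reaction energy of -69.9 kcal/mol in electronic energy between the separate, relaxed molecules of the two sides at ωB97M-V/def2-TZVP//B3LYP-D3(BJ)/def2-SVP in the gas phase on path 4. Path 2 comes to a reaction energy of -70.8 kcal/mol in electronic energy between the separate, relaxed molecules of the two sides at ωB97M-V/def2-TZVP//B3LYP-D3(BJ)/def2-SVP in the gas phase on path 2.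

One more look, at the method that supplied the geometries. Path 1 has a barrier on path 1 of 1.6 kcal/mol in electronic energy above the separated molecules at B3LYP-D3(BJ)/def2-SVP in the gas phase. Path 3 shows a barrier on path 3 of 0.3 kcal/mol in electronic energy above the separated molecules at B3LYP-D3(BJ)/def2-SVP in the gas phase. Path 4 has a barrier on path 4 of 0.4 kcal/mol in electronic energy above the separated molecules at B3LYP-D3(BJ)/def2-SVP in the gas phase. Path 2 comes to a barrier on path 2 of -0.1 kcal/mol in electronic energy above the separated molecules at B3LYP-D3(BJ)/def2-SVP in the gas phase.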